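The bicyclic lactone `CO[C@@:2]12[CH:1]=[CH:9][C@@H:3]([O:5][C:11]1=O)[C:7](OC)=[CH:8]2` has two bridgeheads. C2 carries a methoxy group and is bonded to the lactone carbon C11, while C3 carries the ring oxygen O5. C7 is bonded to C3 and double-bonded to C8, and in this member it bears a second methoxy group. In the trifluoromethyl member `CO[C@@:2]12[CH:1]=[CH:9][C@@H:3]([O:5][C:11]1=O)[C:7](C(F)(F)F)=[CH:8]2` the same position bears a trifluoromethyl group, and nothing else differs. The step is drawn as `CO[C@@:2]12[CH:1]=[CH:9][C@@H:3]([O:5][C:11]1=O)[C:7](OC)=[CH:8]2>>CO[c:2]1[cH:1][cH:9][cH:3][c:7](OC)[cH:8]1.O=[C:11]=[O:5]`. Two bonds break, C2-C11 and C3-O5. Carbon dioxide leaves, and the six-membered carbon ring remains as the benzene ring of the product `CO[c:2]1[cH:1][cH:9][cH:3][c:7](OC)[cH:8]1`. The varied group therefore stands next to C3, an atom that loses a bond, and on neither atom of a breaking bond.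

The forecaster pictured the departing carbon dioxide as an electron-poor partner and the six-carbon fragment as an electron-rich diene. It reasoned that electron donation into that fragment should strengthen the interaction at the transition state and lower the barrier, and that electron withdrawal should weaken that interaction. The methoxy group should push density into the double bond between C7 and C8 and, the forecaster supposed, should help to carry positive character at C3, but this second premise is probably mistaken, since a donor on C7 feeds C8 and cannot share a charge at C3 by resonance. The trifluoromethyl group should pull density out of the same double bond and should make C3 less willing to release O5. The effect of the group was thought to pass through that one double bond. The forecaster concluded that the methoxy member would have the lower barrier, and it judged how wide the gap would be.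

Energies are given in electronic energy at ωB97M-V/def2-TZVP//B3LYP-D3(BJ)/def2-SVP in the gas phase, unless something else is named, and a barrier is counted from the reactant at its lowest located minimum. On the direction of the effect, the blind forecast that the methoxy member would have the lower barrier does not hold: the barrier in electronic energy above the reactant at its lowest located minimum at ωB97M-V/def2-TZVP//B3LYP-D3(BJ)/def2-SVP in the gas phase for the trifluoromethyl member, 17.5 kcal/mol, is lower than that for the methoxy member, 19.8 kcal/mol. The blind forecast of 2.0 kcal/mol for the gap by which the methoxy member would lie below the other, both barriers taken in electronic energy above the reactant at its lowest located minimum at ωB97M-V/def2-TZVP//B3LYP-D3(BJ)/def2-SVP in the gas phase, came out 4.3 kcal/mol too large. Set side by side, the barrier in electronic energy above the reactant at its lowest located minimum at ωB97M-V/def2-TZVP//B3LYP-D3(BJ)/def2-SVP in the gas phase of the methoxy member lies 2.3 kcal/mol above that of the trifluoromethyl member.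

The group on C7 stands next to C3, and the inquiry into the saddle points starts at C3-O5. Here C3-O5 at the transition state of the methoxy member, 1.87 Å, is longer than that bond at the transition state of the trifluoromethyl member, 1.83 Å. The other bond that breaks joins C2 to C11, and for this bond C2-C11 at the transition state of the methoxy member, 1.79 Å, is shorter than that bond at the transition state of the trifluoromethyl member, 1.83 Å. The charges are IAO charges and the bond orders are of Wiberg's kind, in the IAO basis, at B3LYP-D3(BJ)/def2-SVP. On the reacting atoms, the two members are about the same in the charge on C2, the charge on C3, the charge on O5 and the charge on C11, all at the transition state. As for the place of the saddle point on the path, the transition state is early in both members. At the end of the step, with the two sides apart, the reaction energy in electronic energy between the separate, relaxed molecules of the two sides at ωB97M-V/def2-TZVP//B3LYP-D3(BJ)/def2-SVP in the gas phase for the methoxy member, -47.8 kcal/mol, is higher than that for the trifluoromethyl member, -49.8 kcal/mol. For the method that supplied the geometries, the barrier in electronic energy above the reactant at its lowest located minimum at B3LYP-D3(BJ)/def2-SVP in the gas phase for the methoxy member, 14.5 kcal/mol, is higher than that for the trifluoromethyl member, 12.6 kcal/mol.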